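`C[SiH2:6][CH2:3]/[CH:1]=[CH:2]/c1ccc(F)cc1>>C[SiH2:6][C@H:2](c1ccc(F)cc1)[CH:1]=[CH2:3]`

`C[SiH2:6][CH2:3]/[CH:1]=[CH:2]/F>>C[SiH2:6][C@@H:2](F)[CH:1]=[CH2:3]`

The two reactions shown share their class: either one, taken from left to right as drawn, is a 1,3-silyl shift of an allylsilane.

Both reactions share one frame: a silicon atom, Si6, bearing a methyl group and two hydrogens, and a chain of three carbons, C3, C1 and C2. On the left-hand side of each reaction stands an allylsilane: Si6 is bonded to the methylene carbon C3, C3 to C1, and C1 is double-bonded to C2. On the right-hand side stands its isomer, in which Si6 is bonded to C2, now a saturated carbon bearing one hydrogen, and C1 and C3 form a vinyl group with C3 as its methylene end. The right-hand side thus has the Si6-C2 bond, and the Si6-C3 bond is gone. C1-C2, double on the left-hand side, is single on the right-hand side; C3-C1, single on the left-hand side, is double on the right-hand side. The one group changed is the substituent on C2. In the 4-fluorophenyl member a ring carbon is the atom on C2, and the fluorine stands further off, at the para position of that ring. In the fluoro member the fluorine itself is on C2. On both sides the group stays on C2, an atom whose bonds change; on the right-hand side it shares that carbon with Si6.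

The level B3LYP-D3(BJ)/def2-SVP and electronic energy are common to the four reaction energies; the four numbers rest on the structures optimised in the gas phase; a difference of 1.0 kcal/mol or less is too close to call; above that, the lower reaction energy is the more negative or less positive one; one definition serves both members: right-hand side less left-hand side, taken between the reactant and the product, each at its lowest located minimum.

In the gas phase the 4-fluorophenyl member shows a reaction energy of 6.2 kcal/mol, the fluoro member one of 4.7 kcal/mol; the difference comes to 1.5 kcal/mol, and the lower value belongs to the fluoro member.

Taken in a conductor-like polarizable continuum model of toluene, the reaction energy is 6.1 kcal/mol in the 4-fluorophenyl member's case and 4.6 kcal/mol in the fluoro member's; the two differ by 1.5 kcal/mol, with the fluoro member the lower.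

Run the fluoro member's reaction forwards and the 4-fluorophenyl member's backwards, on paper: the energy of that exchange is the fluoro member's reaction energy less the 4-fluorophenyl member's.

The shifts from the gas phase to the conductor-like model of toluene are -0.1 kcal/mol (the 4-fluorophenyl member) and -0.1 kcal/mol (the fluoro member); the difference is -1.5 kcal/mol both times: unchanged to the tenth.

Within the class (241 counted pairs from 183 reactions), this change of medium shifts a reaction energy by 0.1 kcal/mol and the difference within a pair by 0.1 kcal/mol, median sizes; in eight pairs out of ten the difference changes by at most 0.3 kcal/mol; 133 pairs can be ranked in the gas phase, and in the conductor-like model of toluene the ranking is unchanged in 127, reversed in none and lost, as too close, in 6; this pair was itself counted.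

On a further pair from this class, estimate the difference in the conductor-like model of toluene by the one in the gas phase; eight times out of ten the two lie within 0.3 kcal/mol; the ranking is kept in 127 of 133 ranked pairs; here the difference is no steadier than a single reaction energy, whose median shift is 0.1 kcal/mol against 0.1 kcal/mol; the accuracy of the continuum model is not what these counts test.

In this pair the difference is the same to the tenth at both settings, within the rule's 0.3 kcal/mol; the fluoro member stays the lower member, in the gas phase and in the conductor-like model of toluene.

How often such an estimate holds was counted on some computed cases of the class; for further cases it may hold less often.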